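Notes to self on the formyl shift in `O=CCNN=O`. What the forecaster could see: the two drawn structures, the list of bonds that change, the method and the medium. What it could not see: any energy, any length, any bond order from the calculation. Everything it said had to come out of the drawings.

So start with the drawings. The labelled reaction is `O=[CH:7][CH2:3][NH:2][N:6]=[O:5]>>[O-]/[CH:7]=[O+:5]\[N:6]=[NH+:2]/[CH2-:3]`. In the reactant the aldehyde carbon C7 hangs on the methylene carbon C3. C3 is bonded to N2, which carries a hydrogen. N2 is bonded to N6, and N6 is doubly bonded to O5. In the product C7 sits on O5. Two bonds change as drawn: C3-C7 breaks and C7-O5 forms. The atoms C3, N2, N6, O5 and C7 make up a ring of five at the transition state. The reactant is drawn neutral throughout. The product `[CH2-:3]/[NH+:2]=[N:6]\[O+:5]=[CH:7]/[O-]` is drawn with four formal charges: minus on C3, plus on N2, plus on O5, minus on the former aldehyde oxygen.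

Now the forecaster's line of thought. The forecaster reasoned that a product with four formal charges on a short chain should lie high above the reactant. It reasoned that the gas phase would offer nothing to steady those charges. The forecaster thought that the nitroso oxygen would attack poorly, and that the methylene carbon would leave poorly. From the energy cost it expected a transition state that looks like the product. The breaking carbon-carbon bond should therefore be clearly stretched, and the new carbon-oxygen bond should already be closer to a real bond than to a contact. For the barrier the forecaster expected a very large value, since it thought the cost of separating the charges and of cutting an unactivated carbon-carbon bond would both go into it.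

On to the calculated path, geometry before energy. The path has a single stage. The calculation gives C3-C7 measuring 1.53 Å at the reactant end of the path, which is the starting value for the bond that has to go. At the saddle point the calculation gives 1.55 Å for C7-O5 and 2.23 Å for C3-C7 at the transition state. For reference at the other end, the calculation gives C7-O5 measuring 1.35 Å at the product end of the path.

How far have the two bonds changed there? A convention is needed here: bond orders are Wiberg bond orders in the IAO basis and charges are IAO charges, at B3LYP-D3(BJ)/def2-SVP. The calculation finds C7-O5 with a bond order of 0.73 at the transition state and C3-C7 with a bond order of 0.29. Put as progress, C7-O5 has covered 68% of the way to its product bond order, and C3-C7 has covered 70% of the way to its product bond order. As for their sequence, along the path C7-O5 and C3-C7 change together. The calculation also gives a synchronicity of 0.99 at the transition state. The two flanking bonds show up in the bond orders too: the calculation has C3-N2 with a bond order of 1.23 at the transition state and N6-O5 with a bond order of 1.14.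

What about the charge on the carbon that is left behind? The calculation gives C3 with a charge of -0.22 e at the reactant end of the path and then C3 with a charge of -0.38 e at the transition state.

Now the energies, with the convention up front: barriers are counted from the minimum at the reactant end of the path; unless something else is named they are given in electronic energy, in the gas phase, at ωB97M-V/def2-TZVP//B3LYP-D3(BJ)/def2-SVP. The calculation gives a reaction energy of 22.2 kcal/mol in electronic energy between the minima at the two ends of the path at ωB97M-V/def2-TZVP//B3LYP-D3(BJ)/def2-SVP in the gas phase. For the climb to the saddle point it gives a 47.7 kcal/mol barrier in electronic energy above the minimum at the reactant end of the path at ωB97M-V/def2-TZVP//B3LYP-D3(BJ)/def2-SVP in the gas phase.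

Verdicts, item by item. On the position of the saddle point: the blind forecast that the transition state would be late holds: this is a late transition state. On the breaking bond: the blind forecast of 2.10 Å for C3-C7 at the transition state came out 0.13 Å too short, which counts as a hit. On the forming bond: the forecast of 1.85 Å for C7-O5 came out 0.30 Å too long. On the energy: the blind forecast of 58.0 kcal/mol for the barrier in electronic energy above the minimum at the reactant end of the path at ωB97M-V/def2-TZVP//B3LYP-D3(BJ)/def2-SVP in the gas phase came out 10.3 kcal/mol too high.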